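What has to happen between the atoms in `[F:3][C:2][F:4].CC(C)(C1CCC1)[C:5]#[CH:8]>>CC(C)(C1CCC1)[C:5]1=[CH:8][C@@:2]1([F:3])[F:4]`, and how high is the barrier to it?

Two bonds have to be made, C2-C8 and C2-C5, and both start from C2. As drawn, from left to right, this step is an addition of a singlet carbene to an alkyne (a cyclopropene forms). Take the two molecules one at a time. The carbene `[F:3][C:2][F:4]` is difluorocarbene: its central atom C2 carries F3 and F4 and nothing else, which gives it two bonds and no formal charge. The alkyne `[CH:8]#[C:5]C(C)(C)C1CCC1` ends in a triple bond between C5 and C8. C8 is the terminal carbon and bears one hydrogen. C5 is the internal carbon and bears a quaternary carbon, which in turn carries two methyl groups and a cyclobutyl ring. The two ends of the triple bond are therefore unlike, and C2 has to bond to each of them. The product `CC(C)([C:5]1=[CH:8][C:2]1([F:3])[F:4])C1CCC1` has a new three-membered ring made of C2, C5 and C8. In that ring C8-C5 is a double bond; C2 now bears F3 and F4 beside its two ring bonds, C8 its hydrogen, and C5 the quaternary carbon.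

The geometries come from B3LYP-D3(BJ)/def2-SVP; the barriers, electronic energies in the gas phase, count from the separated molecules. This step's barrier is 9.9 kcal/mol at B3LYP/def2-SVP and 5.5 kcal/mol at B3LYP-D3(BJ)/def2-SVP: it moves by -4.4 kcal/mol. The 82 steps of its class computed alike show -4.4 kcal/mol in the median for that change, eight of ten between -5.2 kcal/mol and -3.6 kcal/mol: this step lies inside that span. For a next step of this class computed alike, add the class's median to its barrier at B3LYP/def2-SVP and allow 0.8 kcal/mol either way for the barrier at B3LYP-D3(BJ)/def2-SVP: it held in eight of ten or more of these steps. With nothing added this step's barriers at B3LYP/def2-SVP and at B3LYP-D3(BJ)/def2-SVP lie 4.4 kcal/mol apart; once the median is added the distance is 0.0 kcal/mol (the sum: 5.5 kcal/mol): within the allowance. The 82 steps counted include this step.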